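A: On seeing `C[CH:3]([O:2][N:6]=O)[NH2:9]`, the forecaster thought of a ring of four atoms. The amine nitrogen N9 and the nitrite oxygen O2 both sit on C3, and O2 carries N6. The forecaster reasoned that the lone pair on N9 could reach N6 across that ring.

B: Which bonds have to change to reach `CC=O` and `NN=O`?

A: N9-N6 forms. C3-N9 breaks. O2-N6 breaks. C3-O2 rises to a double bond.

B: How high did the forecaster put the climb?

A: The forecaster argued that pinched angles in the ring should cost energy. It reasoned that two sigma bonds would be cleaved while only one sigma bond and one pi bond would form. Against that, the forecaster judged N9 a good nucleophile and N6 a willing electrophile. It thought that the methyl group on C3 would help the developing carbonyl group. The barrier was expected to come out between the extremes.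

B: And the geometry at the saddle point?

A: The forecaster expected the step to release energy and the attack of N9 to set the pace, so the transition state should not come late. The amine bond to carbon was expected to be the more stretched of the two breaking bonds. The forecaster reasoned that the nitrite bond would be weaker from the start and would be stretched less in absolute terms. It pictured the bonds as midway in their change, and it guessed a central transition state.

B: Then the calculation. What does the ring look like?

A: The starting geometry has C3-N9 measuring 1.44 Å at the reactant end of the path and O2-N6 measuring 1.41 Å. The calculation gives a saddle point with N9-N6 at 1.75 Å and C3-N9 at 1.80 Å and O2-N6 at 2.22 Å at the transition state.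

B: How far have the bonds changed there?

A: A word on the definitions: charges are IAO charges and bond orders are Wiberg bond orders in the IAO basis, at B3LYP-D3(BJ)/def2-SVP. By the calculation, N9-N6 stands at 52% of its change in bond order at the transition state, and C3-N9 stands at 49% of its change in bond order. Also by the calculation, O2-N6 stands at 79% of its change in bond order. The calculation finds that the bond order of C3-N9 at the transition state, 0.54, is larger than that of O2-N6, 0.22.

B: And the average?

A: The calculation finds that on average the three forming and breaking bonds stand at 60% of their change in bond order at the transition state. It also finds that the path has a single stage.

B: Now the energy. Under which convention?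

A: Here barriers are counted from the minimum at the reactant end of the path; unless something else is named they are given in electronic energy, in the gas phase, at ωB97M-V/def2-TZVP//B3LYP-D3(BJ)/def2-SVP. The calculation gives a barrier of 41.4 kcal/mol in electronic energy above the minimum at the reactant end of the path at ωB97M-V/def2-TZVP//B3LYP-D3(BJ)/def2-SVP in the gas phase. For the whole step it gives a reaction energy of -6.4 kcal/mol in electronic energy between the minima at the two ends of the path at ωB97M-V/def2-TZVP//B3LYP-D3(BJ)/def2-SVP in the gas phase.

B: Then the verdicts, item by item. The climb?

A: On the energy, the blind forecast of 34.0 kcal/mol for the barrier in electronic energy above the minimum at the reactant end of the path at ωB97M-V/def2-TZVP//B3LYP-D3(BJ)/def2-SVP in the gas phase came out 7.4 kcal/mol too low.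

B: The place of the saddle point?

A: On that, the blind forecast that the transition state would be central holds: the saddle point is central.

B: The two breaking bonds?

A: For the amine bond, the blind forecast of 1.95 Å for C3-N9 at the transition state came out 0.15 Å too long, which counts as a hit. For the nitrite bond, the forecast of 1.75 Å for O2-N6 came out 0.47 Å too short.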